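How does the ring in `C/C(C1OCCO1)=[C:6]1/[CH2:1][C:7](=O)[O:3]1>>CC(C1OCCO1)=[C:6]=[O:3].O=[C:7]=[CH2:1]` come apart, and which of its bonds gives way first?

Let us start with the drawing. The reactant holds a four-membered ring. Its members are C6, C1, C7 and O3. C1 is a plain methylene carbon with no substituent. C7 carries the carbonyl oxygen and is bonded to the ring oxygen O3. C6 is also bonded to O3, and its exocyclic double bond leads to a carbon bearing a methyl group and a dioxolane ring.

As drawn, from left to right, this step is a [2+2] cycloreversion of a 4-alkylidene beta-lactone to two ketenes.

Now compare the two sides. C1-C6 breaks and C7-O3 breaks. C1 stays joined to C7, and C1-C7 rises to a double bond. O3 stays on C6, and O3-C6 rises to a double bond. The fragments are `CC(=C=O)C1OCCO1` and `C=C=O`.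

Do the two ring bonds go in one event, or does an intermediate lie between their breaking? The path runs in one stage.

That leaves the question of how the work is shared between them. By bond order is meant the Wiberg bond order in the IAO basis, by charge the IAO charge, at B3LYP-D3(BJ)/def2-SVP. The ring starts out with C1-C6 at 1.51 Å at the reactant end of the path and C7-O3 at 1.39 Å. The optimised saddle point shows lengths of 1.61 Å for C1-C6 and 2.38 Å for C7-O3 at the transition state. Now look at the bond orders: the bond order of C1-C6 at the transition state, 0.76, is larger than that of C7-O3, 0.15. Measured against the whole change, C1-C6 stands at 24% of its change in bond order at the transition state, and C7-O3 stands at 85% of its change in bond order. As for your question on the sequence, along the path C1-C6 lags behind C7-O3.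

What of the two bonds that end up double? The same structure carries a C1-C7 bond order of 1.19 at the transition state and an O3-C6 bond order of 1.43.

How does the charge on O3 respond as its bond to C7 goes? The calculation has -0.34 e on O3 at the reactant end of the path, and then -0.55 e on O3 at the transition state.

Where between reactant and products does this point lie? The transition state is central, and on average the two breaking bonds stand at 54% of their change in bond order at the transition state.

Only now do we turn to the energy. How high is the climb? For the energies, the level is ωB97M-V/def2-TZVP//B3LYP-D3(BJ)/def2-SVP in the gas phase, the energies are given in electronic energy and a barrier is counted from the reactant at its lowest located minimum, unless something else is named. The calculation gives a 48.6 kcal/mol barrier above the reactant at its lowest located minimum, in electronic energy at ωB97M-V/def2-TZVP//B3LYP-D3(BJ)/def2-SVP in the gas phase.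

And where does the step end? The two ketenes finish with a 30.1 kcal/mol reaction energy between the separate, relaxed molecules of the two sides, in electronic energy at ωB97M-V/def2-TZVP//B3LYP-D3(BJ)/def2-SVP in the gas phase.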